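`C1COC([c:8]2[n:10][n:7][cH:6][n:5][n:11]2)O1.CO[C:3]#[CH:2]>>CO[C:3]1=[CH:2][C@@:8]2(C3OCCO3)[N:10]=[N:7][C@@H:6]1[N:5]=[N:11]2`

`C1COC([c:8]2[n:10][n:7][cH:6][n:5][n:11]2)O1.[CH:3]#[CH:2]>>C1COC([C@:8]23[N:10]=[N:7][C@H:6]([N:5]=[N:11]2)[CH:3]=[CH:2]3)O1`

One class holds both reactions shown: taken from left to right as drawn, either one is a Diels-Alder reaction of an azine with an alkyne.

Both reactions start from the same tetrazine, a six-membered ring of four nitrogens and two carbons, with a dioxolane ring on C8 and a hydrogen on C6. On the left-hand side of the methoxy member, that molecule stands beside an alkyne with a methoxy group on C3 and a hydrogen on C2. On the left-hand side of the hydrogen member, the alkyne is plain acetylene, with a hydrogen on each of C3 and C2. The right-hand side of each reaction is one molecule, a bicycle in which C6 and C8 are joined by three bridges of two atoms each: N5-N11, N7-N10 and C3-C2.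

Two bonds form in both members, C6-C3 and C8-C2, and no link between two atoms is gone. C6-N5, C6-N7, N11-C8 and N10-C8 each drop to a single bond. N5-N11 and N7-N10 each rise to a double bond. C3-C2, a triple bond on the left, is a double bond on the right.

The one group that differs is the one on C3: methoxy in the methoxy member, hydrogen in the hydrogen member. It sits directly on an atom whose bonds change, on both sides: on the left on an alkyne carbon, on the right on one end of the new C6-C3 bond, with C2 as its other ring neighbour.

For both members the reaction energy is taken between the separate, relaxed molecules of the two sides, right-hand side less left-hand side; the reaction energies compared are electronic ones, for the gas phase; lower means more negative or less positive, and a lower member is named only where the two differ by more than 1.0 kcal/mol; structures are not part of the comparison: reactants and products are those optimised at B3LYP-D3(BJ)/def2-SVP for both levels.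

At B3LYP-D3(BJ)/def2-SVP the methoxy member shows a reaction energy of -50.2 kcal/mol, the hydrogen member one of -43.7 kcal/mol: a difference of 6.5 kcal/mol, and the methoxy member lies lower.

At B3LYP-D3(BJ)/def2-TZVP, -44.8 kcal/mol is computed as the reaction energy of the methoxy member, -38.5 kcal/mol as that of the hydrogen member, so that the methoxy member lies 6.3 kcal/mol lower.

The difference, the hydrogen member's reaction energy less the methoxy member's, is itself a reaction energy: that of a formal exchange, the hydrogen member's reaction run forwards and the methoxy member's run backwards.

From B3LYP-D3(BJ)/def2-SVP to B3LYP-D3(BJ)/def2-TZVP, +5.4 kcal/mol is the shift of the methoxy member's reaction energy and +5.2 kcal/mol that of the hydrogen member's: the difference goes from +6.5 kcal/mol to +6.3 kcal/mol, a change of 0.2 kcal/mol.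

For 100 counted pairs from 84 reactions of the class, a pair's difference changes by a median of 0.6 kcal/mol, against 4.9 kcal/mol for a reaction energy alone, both as sizes; in eight pairs out of ten the change is 1.0 kcal/mol or less; for the 82 pairs that can be ranked at B3LYP-D3(BJ)/def2-SVP, the ranking at B3LYP-D3(BJ)/def2-TZVP is the same in 77, reversed in none and too close to call in 5; this pair was itself counted for the class.

Given a further pair from this class, take the difference as it stands at B3LYP-D3(BJ)/def2-SVP and use that value at B3LYP-D3(BJ)/def2-TZVP: eight pairs out of ten stay within 1.0 kcal/mol; the lower member stays the lower in 77 of 82 pairs that can be ranked; single reaction energies are shifted at least twice as much, 4.9 kcal/mol against 0.6 kcal/mol in the median; what is measured is the change of level, not the error of either level.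

Held against that rule, this pair's difference changes by 0.2 kcal/mol, within the rule's 1.0 kcal/mol; the ranking is the same both times: the methoxy member lies lower at B3LYP-D3(BJ)/def2-SVP and at B3LYP-D3(BJ)/def2-TZVP.

How often such an estimate holds was counted on some computed cases of the class; for further cases it may hold less often.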